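`CC(C)(C)[C:3](=O)[O:5]/[C:1](C)=[CH:8]\[C:6](C(F)(F)F)=[O:7]>>CC(C)(C)[C:3](=O)[O:7]/[C:6](C(F)(F)F)=[CH:8]\[C:1](C)=[O:5]`

`C/[C:1](=[CH:8]/[C:6](C(F)(F)F)=[O:7])[O:5][C:3](=O)C1CC1>>C[C:1](/[CH:8]=[C:6](/C(F)(F)F)[O:7][C:3](=O)C1CC1)=[O:5]`

Read from left to right, both reactions drawn here are of one class: each is a 1,5-shift of an acyl group between the two oxygens of an enol ester of a 1,3-dicarbonyl compound.

One swap separates the two drawings: C3 carries a tert-butyl group in the tert-butyl member and a cyclopropyl group in the cyclopropyl member. C3 is the acyl carbon itself, so the changed group sits directly on the atom that gains one bond and loses another. A tert-butyl group is a carbon bearing three methyl groups. A cyclopropyl group is a three-membered carbon ring.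

Now the rest of each reactant, atom by atom. The backbone runs C1, C8, C6. C1 carries a methyl group and the ester oxygen O5, and it is double-bonded to C8. C8 carries one hydrogen. C6 carries a trifluoromethyl group and the carbonyl oxygen O7. O5 is bonded to C3, which has its own carbonyl oxygen.

The bond changes are the same for the tert-butyl member and the cyclopropyl member: O7-C3 forms and O5-C3 breaks. Along the backbone, C6-C8 rises to a double bond and C1-O5 rises to a double bond. O7-C6 drops to a single bond and C8-C1 drops to a single bond.

In each product, C1 is a ketone carbon with its methyl group and O5 as the carbonyl oxygen. C6 is now the enol carbon, carrying the trifluoromethyl group and O7, and O7 holds the acyl group with its tert-butyl or cyclopropyl group still on C3.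

Two barriers that lie 1.0 kcal/mol or less apart count as too close to call; no structure is optimised anew for either level: the geometries are those of B3LYP-D3(BJ)/def2-SVP; the numbers compared are electronic energies in the gas phase; a barrier means, for both members, the height above the reactant at its lowest located minimum.

At B3LYP-D3(BJ)/def2-SVP the calculation gives 12.2 kcal/mol for the tert-butyl member and 14.8 kcal/mol for the cyclopropyl member: the two lie 2.6 kcal/mol apart, and the tert-butyl member has the lower barrier.

At ωB97M-V/def2-TZVP, the tert-butyl member has a barrier of 14.6 kcal/mol and the cyclopropyl member one of 16.9 kcal/mol, a gap of 2.3 kcal/mol with the tert-butyl member as the lower.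

From B3LYP-D3(BJ)/def2-SVP to ωB97M-V/def2-TZVP the tert-butyl member's barrier moves by +2.4 kcal/mol and the cyclopropyl member's by +2.1 kcal/mol; the gap between the two, counted as the cyclopropyl member's barrier less the tert-butyl member's, changes from +2.6 kcal/mol to +2.3 kcal/mol, by 0.3 kcal/mol.

Taking the counted pairs of the class together, 311 pairs of 235 reactions, the same change of level moves a barrier by 1.9 kcal/mol in the median and a pair's gap by 0.4 kcal/mol, sizes without sign; eight of ten gaps move by 0.8 kcal/mol or less; of the 175 pairs with a called gap at B3LYP-D3(BJ)/def2-SVP the order is the same at ωB97M-V/def2-TZVP for 146, the other way round for none and too close to call for 29; this pair is one of those counted.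

With a further pair of the class in view, take the gap at B3LYP-D3(BJ)/def2-SVP as the estimate of the gap at ωB97M-V/def2-TZVP, usually to within 0.8 kcal/mol; against a gap's 0.4 kcal/mol, a barrier's own median move is 1.9 kcal/mol: twice as much or more; these numbers leave aside how near either level comes to the truth.

This pair's own move of the gap, 0.3 kcal/mol, lies within the 0.8 kcal/mol that covers eight cases of ten; the pair's order holds: the tert-butyl member has the lower barrier at B3LYP-D3(BJ)/def2-SVP and at ωB97M-V/def2-TZVP.

How often such an estimate holds was counted on some computed cases of the class; for further cases it may hold less often.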